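`C[C:2](=[O:6])[C:8](C(F)(F)F)=[C:1]=[O:10].[CH:5]#[CH:3]>>C[c:2]1[o:6][cH:5][cH:3][c:1](=[O:10])[c:8]1C(F)(F)F`

`C[C:2](=[O:6])[C:8](c1ccccn1)=[C:1]=[O:10].[CH:5]#[CH:3]>>C[c:2]1[o:6][cH:5][cH:3][c:1](=[O:10])[c:8]1-c1ccccn1`

Each of the two reactions drawn here, read from left to right, is a [4+2] cycloaddition of an alpha-oxoketene with an alkyne to a 4H-pyran-4-one.

Single change between the two structures: the group on C8. The trifluoromethyl member has a trifluoromethyl group there, the 2-pyridyl member a pyridine ring joined through its carbon beside the ring nitrogen. Everything else is shared. The ketene in each member has C8 doubly bonded to C1, and C1 doubly bonded to O10. C8 also carries an acetyl group, whose carbonyl is C2 and O6, with a methyl group on C2. The partner in both is the plain alkyne, C5 and C3, each with one hydrogen. Two bonds form: O6-C5 and C1-C3. No bond breaks outright and no atom leaves. O6-C2 drops to a single bond, C2-C8 rises to a double bond, C8-C1 drops to a single bond, and C5-C3, triple in the alkyne, is double in the product. The changed group sits on C8, which forms no new bond of its own; C8 is directly bonded to C1, one end of a new bond. Each product is a six-membered ring holding one oxygen. Going round, that ring reads O6, C5, C3, C1, C8, C2, with O10 as the ketone oxygen on C1 and the methyl group on C2.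

No lower barrier is named where the two lie within 1.0 kcal/mol; the level and the medium stay the same throughout: B3LYP-D3(BJ)/def2-SVP, in the gas phase; for either member a barrier is the height above the separated molecules; both kinds of energy rest on the geometries computed at B3LYP-D3(BJ)/def2-SVP, and the harmonic frequencies are computed there too; to get the zero-point-corrected energy, the harmonic vibrations' zero-point energy is added to the electronic energy.

The barriers in electronic energy are 15.1 kcal/mol for the trifluoromethyl member and 20.2 kcal/mol for the 2-pyridyl member; the trifluoromethyl member's is the lower by 5.1 kcal/mol.

For the trifluoromethyl member the barrier in the zero-point-corrected energy is 16.3 kcal/mol, for the 2-pyridyl member it is 21.3 kcal/mol; the gap is 5.0 kcal/mol, and the lower barrier is the trifluoromethyl member's.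

With the change of the kind of energy the trifluoromethyl member's barrier moves by +1.2 kcal/mol and the 2-pyridyl member's by +1.1 kcal/mol: the gap (the 2-pyridyl member's barrier less the trifluoromethyl member's) goes from +5.1 kcal/mol to +5.0 kcal/mol and so moves by 0.1 kcal/mol.

Over 299 counted pairs, made of 216 reactions of this class, the median size of a barrier's move is 1.0 kcal/mol, that of a gap's move 0.1 kcal/mol; 0.2 kcal/mol or less is the move of eight gaps in ten; among the 196 pairs with a called gap in electronic energy the order is the same in the zero-point-corrected energy for 194, the other way round for none and too close to call for 2; this pair is among those counted.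

With a further pair of the class in view, the gap in the zero-point-corrected energy is estimated as the gap in electronic energy, plus or minus 0.2 kcal/mol in eight cases of ten; the barriers themselves move at least twice as far: 1.0 kcal/mol in the median against 0.1 kcal/mol; the 0.2 kcal/mol comes from the spread of the gaps' moves and says nothing of the error of the harmonic treatment.

Here the gap moves by 0.1 kcal/mol, which is within the allowance of 0.2 kcal/mol; the pair's order holds: the trifluoromethyl member has the lower barrier in electronic energy and in the zero-point-corrected energy.

How often such an estimate holds was counted on some computed cases of the class; for further cases it may hold less often.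

Outside that comparison, on the same geometries, the more reliable ωB97M-V/def2-TZVP gives electronic barriers of 22.4 kcal/mol for the trifluoromethyl member and 26.4 kcal/mol for the 2-pyridyl member.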